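How high is the barrier for this ring? Turn to the drawing: `FC(F)(F)c1cc(cc(c1)C(F)(F)F)C[CH2:6][C@H:2]1[O:5][CH2:3][CH2:7][NH:1][C@@H:8]1[c:9]1ccccc1`. The neural network potential OrbMol v2 supplied both geometries and energies. Now trace the atoms C2-C8-N1-C7-C3-O5, join O5 back to C2, and you hold the moving part in your hand. The motion is a morpholine ring leaving its chair. What hangs on that ring? C2 carries a chain that ends in an aryl ring with trifluoromethyl groups, C8 carries a phenyl ring, and N1 carries H1. How do these groups stand? C6 on C2 is equatorial, C9 on C8 is equatorial and H1 on N1 is axial in the starting chair. And where does the ring go? From the chair the ring passes to a twist-boat.

A forecaster studied the drawing alone and reasoned that O5 and N1 carried fewer eclipsing and crowding penalties than methylene groups, which softened the torsions a little. The forecaster also saw that the short bonds to those atoms tightened the ring and brought lone pairs together near eclipsed arrangements, and so judged the barrier ordinary for a ring of this kind. Next came the neighbours on C2 and C8: the torsion about C2-C8 had to pass through small values, pushing the phenyl ring and the chain toward eclipsing and adding a little to the climb. A twist that let both groups stay pseudo-equatorial seemed likely to spare the end form serious cost. H1 looked small enough to shift at little expense, and the lone pair on N1 seemed able to ease some strain. The flexible chain could also fold its electron-poor ring toward the phenyl ring, recovering some dispersion and trimming the end energy. The forecaster therefore settled on a barrier a little above the usual value and an end form near the usual value for the bare ring.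

Now to the calculation, and hold the forecast beside each result as you read. The potential imitates ωB97M-V in def2-TZVPD. How does the climb come out? Energies are gas-phase electronic energy, counted from the starting form. You face a climb of 10.5 kcal/mol to the saddle point. The path was traced from a single initial conformer. For the barrier the guess was 10.8 kcal/mol, 0.3 kcal/mol too high. And the end form? The end lies 5.6 kcal/mol above the start. The guess for the end minus the start, 6.0 kcal/mol, was 0.4 kcal/mol too high. You also read off a return barrier of 4.9 kcal/mol. What does N1 do along the way? The angle sum at N1 goes from about 335° in the chair to 329° at the top of the barrier and to about 330° in the twist-boat. And the ring as a whole? The total pucker of the ring moves from 0.53 Å through 0.54 Å at the top of the barrier to 0.74 Å. The other chair lies beyond this step and was not computed.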